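How close can somebody come to the barrier and the transition state of this reaction by reading the structures alone?

Let us take it in order, beginning with what the forecaster could see. It had the two structures, the bonds that change, the level, the medium and the question. It had no energy, no length and no bond order from the calculation. The drawing in front of it was this: `[N-:8]=[N+:1]=[O:3].C=CC[CH:9]=[CH2:5]>>C=CC[C@@H:9]1[N:8]=[N:1][O:3][CH2:5]1`. The step drawn here, read from left to right, is a 1,3-dipolar cycloaddition of nitrous oxide to an alkene. Partner A is `[N-:8]=[N+:1]=[O:3]`, which bears N1, O3 and N8, and partner B is `C=CC[CH:9]=[CH2:5]`, which bears C5 and C9.

Read the drawing slowly. Partner B has two terminal double bonds, and only the one between C5 and C9 takes part. C5 is the end methylene carbon, C9 carries the side chain, and the second double bond stays in that chain. O3 joins C5 and N8 joins C9, so O3-C5 and N8-C9 are the two bonds that form. A five-membered ring closes through N1. C5-C9 and O3-N1 each drop to a single bond.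

From there the forecaster began to reason. The forecaster reasoned that nitrous oxide would make a poor dipole. Its terminal nitrogen and oxygen would both have to bend out of linearity to reach the alkene, and that bending should be costly. The forecaster concluded that this cost should push the barrier up. It reasoned that nitrogen should be the more nucleophilic end of the dipole, which is probably mistaken, since in nitrous oxide that end is usually taken to be the oxygen. It expected the nitrogen-carbon bond to be the shorter one at the transition state. From the same premise, it reasoned that the oxygen-carbon bond should stay the longer because oxygen should be less willing to give up its lone pair. It judged that both forming bonds should still be long at the transition state. It concluded that a barrier of that kind should make the transition state central.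

That leaves four items to take one at a time, so let us turn to the calculation. Unless something else is named, barriers are counted from the complex of the two partners and given in electronic energy, in the gas phase, at ωB97M-V/def2-TZVP//B3LYP-D3(BJ)/def2-SVP. The path runs in one stage. The frontier orbitals of the two partners are a good place to start. The gap from the HOMO of partner B to the LUMO of partner A at B3LYP-D3(BJ)/def2-SVP, 6.5 eV, is smaller than the gap from the HOMO of partner A to the LUMO of partner B at B3LYP-D3(BJ)/def2-SVP, 9.2 eV.

Next, take the cost of reshaping the two molecules. The electronic distortion energy of partner A at B3LYP-D3(BJ)/def2-SVP in the gas phase, 34.8 kcal/mol, is larger than that of partner B, 8.4 kcal/mol. Against that stands an electronic interaction energy of -19.6 kcal/mol between the two distorted partners at the transition state at B3LYP-D3(BJ)/def2-SVP in the gas phase. The 34.8 kcal/mol of electronic energy to distort partner A, the 8.4 kcal/mol of electronic energy to distort partner B and the electronic interaction energy of -19.6 kcal/mol between them add up to the barrier of 23.6 kcal/mol in electronic energy above the separated molecules at B3LYP-D3(BJ)/def2-SVP in the gas phase. The climb itself comes out as a barrier of 31.0 kcal/mol in electronic energy above the complex of the two partners at ωB97M-V/def2-TZVP//B3LYP-D3(BJ)/def2-SVP in the gas phase. The blind forecast of 29.0 kcal/mol for the barrier in electronic energy above the complex of the two partners at ωB97M-V/def2-TZVP//B3LYP-D3(BJ)/def2-SVP in the gas phase was 2.0 kcal/mol too low, which counts as a hit. Beyond the saddle point lies the ring, with a reaction energy of -9.8 kcal/mol in electronic energy between the minima at the two ends of the path at ωB97M-V/def2-TZVP//B3LYP-D3(BJ)/def2-SVP in the gas phase.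

Now we can look at the saddle point itself, where the reacting atoms form a ring of five atoms. At the oxygen end, the optimised structure has O3-C5 at 2.07 Å at the transition state. The forecast of 2.35 Å for O3-C5 was 0.28 Å too long. The nitrogen end shows N8-C9 at 2.01 Å. The forecast of 2.22 Å for N8-C9 was 0.21 Å too long. For scale, the ring that closes carries O3-C5 at 1.44 Å at the product end of the path and N8-C9 at 1.48 Å.

The last question is how far the bonds have travelled. By bond order is meant the Wiberg bond order in the IAO basis, by charge the IAO charge, at B3LYP-D3(BJ)/def2-SVP. The bond order of O3-C5 at the transition state, 0.35, is smaller than that of N8-C9, 0.43. O3-C5 has covered 38% of the way to its product bond order at the transition state, and N8-C9 has covered 45% of the way to its product bond order. On average the two forming bonds stand at 41% of their change in bond order, and the computed structure has a synchronicity of 0.91 at the transition state. The old bonds need a look too. Partner A holds an O3-N1 bond order of 1.39 at the transition state and an N8-N1 bond order of 2.09, and partner B holds a C5-C9 bond order of 1.48. Charge has moved between the molecules by this stage. Partner B has given up 0.16 e of charge at the transition state, and partner A has taken up 0.16 e of charge at the transition state. The blind forecast that the transition state would be central holds: this is a central transition state.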